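A: In `N#C[C@@H:1]1[C:5](=O)[CH:8]=[C:6]1c1ncco1>>N#C/[CH:1]=[C:6](\c1ncco1)[CH:8]=[C:5]=O`, a cyano group sits on C1, beside one hydrogen, and an oxazole ring sits on C6, joined through its carbon between nitrogen and oxygen.

B: What lies between those two carbons?

A: C1 and C6 are bonded directly. C5, the carbonyl carbon, is bonded to C1 and to C8, and C8 carries one hydrogen and a double bond to C6. That makes a four-membered ring, a cyclobutenone, with C1 as its one saturated carbon.

B: So the cyano group stands next to the carbonyl carbon, and the oxazole ring stands on the ring alkene. Which ring bond goes?

A: Look across the arrow. In `N#C/[CH:1]=[C:6](/[CH:8]=[C:5]=O)c1ncco1` the carbonyl carbon and the carbon bearing the cyano group share no bond, so the ring is open. C5-C1 breaks.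

B: And the other three ring bonds?

A: C5-C8 rises to a double bond, C6-C1 rises to a double bond, and C8-C6 drops to a single bond.

B: What does that leave at C5?

A: Double bonds to C8 and to the oxygen, which is a ketene end. The four carbons now form an open chain, running C1, C6, C8, C5 in that order.

B: Does any hydrogen or group change place?

A: Each stays on its carbon. C1 and C8 keep their hydrogens, and the cyano group and the oxazole ring are untouched. One bond breaks, none forms, and the step needs no partner.

B: What of the stereocentre at C1?

A: It is gone. C1 is now an alkene carbon, and as drawn the cyano group stands on the same side of the double bond as the oxazole ring.

B: How high is the saddle point of that ring opening?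

A: Each number in a solvent rests on single points at the gas-phase geometries, in electronic energy at B3LYP-D3(BJ)/def2-SVP, and is set against the gas phase; the barrier is counted from the minimum at the reactant end of the path; up to 0.5 kcal/mol counts as about the same. The calculation finds a barrier of 17.4 kcal/mol in the gas phase for this opening of the cyclobutenone.

B: In acetonitrile the conductor-like model raises the barrier by 0.4 kcal/mol and SMD raises it by 0.9 kcal/mol: the first counts as about the same as in the gas phase.

A: In toluene the conductor-like model raises the barrier by 0.3 kcal/mol and SMD raises it by 0.8 kcal/mol: the first counts as about the same as in the gas phase.

B: Acetonitrile and toluene leave the barrier about where the other does, 0.1 kcal/mol apart, both in the conductor-like model.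

A: By charge is meant the IAO charge.

B: The labelled atoms are the ring carbons C1, C5, C8 and C6 of the reactant as drawn, and the bonds that change at them are C5-C1, which breaks, C5-C8 and C6-C1, which each rise to a double bond, and C8-C6, which drops to a single bond.

A: Signs aside, the labelled atoms bear 0.21 e more charge at the transition state than at the reactant end of the path.

B: In every 100 steps computed alike whose labelled atoms bear over 0.10 e more charge, signs aside, at the transition state, acetonitrile in the conductor-like model lowers the barrier in 64, raises it in 16 and leaves it about the same in 20: this step belongs to the 20 with about the same barrier; in SMD acetonitrile raises this step's barrier.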